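Methyl diazoacetate, `COC(=O)[CH:3]=[N+:5]=[N-:4]`, has a methyl ester group and one hydrogen on its diazo carbon C3. Ethanesulfonyl cyanide, `CCS(=O)(=O)[C:9]#[N:6]`, has an ethylsulfonyl group on its cyano carbon C9. With labels on the reacting atoms, the reaction as drawn is `COC(=O)[CH:3]=[N+:5]=[N-:4].CCS(=O)(=O)[C:9]#[N:6]>>CCS(=O)(=O)[C:9]1=[N:6][N:4]=[N:5][C@@H:3]1C(=O)OC`. As drawn, from left to right, this step is a 1,3-dipolar cycloaddition of a diazo compound to a cyano group.

In the diazo compound, the chain C3, N5, N4 is drawn with two double bonds, C3-N5 and N5-N4, with a formal plus charge on the middle nitrogen N5 and a formal minus charge on the end nitrogen N4. In the cyanide, C9 and N6 share a triple bond. Two bonds form: C3-C9 joins the two carbons, and N4-N6 joins the end nitrogen of the diazo unit to the cyano nitrogen. The product, `CCS(=O)(=O)[C:9]1=[N:6][N:4]=[N:5][C@@H:3]1C(=O)OC`, is one molecule with a five-membered ring of two carbons and three nitrogens, running C3, N5, N4, N6, C9. Every atom of both starting molecules is in it. C3-N5 drops to a single bond. C9-N6, triple in the cyanide, is drawn double in the product. Both formal charges are gone from the drawing. C3 is a stereocentre in the product, drawn as one mirror form.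

Everything here is at B3LYP-D3(BJ)/def2-SVP in the gas phase, the geometries and harmonic frequencies too; the class is one in which two molecules become one; for both reaction energies the reactant side's energy is taken off the product side's: a difference between the separate, relaxed molecules of the two sides; 298.15 K, every species an ideal gas at 1 atm. This step's reaction energy: -14.0 kcal/mol in electronic energy, 3.0 kcal/mol in free energy; the correction is +17.0 kcal/mol. +14.6 kcal/mol is the entropy term by itself: two freely moving molecules have become one, which trades translation and rotation for vibration; zero-point energy and thermal enthalpy make up the other +2.4 kcal/mol of the correction. Whatever the class, over 22,021 computed steps in which two molecules become one, the largest with 28 non-hydrogen atoms, the median of the corrections is +18.1 kcal/mol and four in five fall between +16.1 kcal/mol and +19.7 kcal/mol; where no class is known, add 18.1 kcal/mol to the electronic reaction energy and keep a margin of 2.0 kcal/mol. That margin comes from the classes counted, most of them cycloadditions, and does not hold for every class: many steps that join two molecules add only about 15 kcal/mol. Set apart as this class, 63 counted steps show a median correction of +17.2 kcal/mol, with +15.9 kcal/mol to +17.8 kcal/mol for four in five; the step told here stands inside that range. For a further step of the class: add 17.2 kcal/mol to its electronic reaction energy to obtain the one in free energy; margin 1.3 kcal/mol, that range's farthest reach from its median; the margins told here describe the correction's spread, not the reaction energy's accuracy. Worked on this step, the rule by the count of molecules gives 4.1 kcal/mol; computed: 3.0 kcal/mol; 1.1 kcal/mol apart, inside the count's margin of 2.0 kcal/mol. The class's rule, worked likewise: -14.0 kcal/mol plus 17.2 kcal/mol gives 3.2 kcal/mol, 0.2 kcal/mol from the computed 3.0 kcal/mol, inside the class's margin of 1.3 kcal/mol; on this step the class's rule is the closer of the two.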